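`c1ccc([C:6]#[N+:1][CH2-:3])cc1.FC(F)(F)[C:5]#[N:8]>>FC(F)(F)[C:5]1=[N:8][CH2:3][N:1]=[C:6]1c1ccccc1`

`c1ccc([C:6]#[N+:1][CH2-:3])cc1.c1coc([C:5]#[N:8])n1>>c1ccc([C:6]2=[N:1][CH2:3][N:8]=[C:5]2c2ncco2)cc1`

The two reactions shown share their class: either one, taken from left to right as drawn, is a 1,3-dipolar cycloaddition of a nitrile ylide to a cyano group.

The single change between the two reactions is the group on C5: a trifluoromethyl group in the trifluoromethyl member, an oxazol-2-yl group in the oxazol-2-yl member. The left-hand side of each member holds two molecules. One is shared: the nitrile ylide, in which C6 carries a phenyl group and a triple bond to N1, and N1, with a formal positive charge, is bonded to the methylene carbon C3, which has a formal negative charge. The other is the cyano compound, with the triple bond C5-N8 and the varied group on C5. The right-hand side of each member holds one neutral molecule, built around a five-membered ring of three carbons and two nitrogens. Two bonds are new on the right-hand side: C6-C5 and C3-N8. They close the ring in the sequence C5, N8, C3, N1, C6. C5-N8 is a double bond on the right-hand side, and the triple bond at N1 is a double bond there as well, with both formal charges gone. The varied group stands directly on C5, an atom whose bonds change, on both sides: at the end of the cyano group on the left-hand side, and on the ring carbon that holds the new bond to C6 and the double bond to N8 on the right-hand side.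

Reactants and products keep the structures optimised at B3LYP-D3(BJ)/def2-SVP, where their harmonic frequencies are computed as well; which member has the lower, that is the more negative, reaction energy is said only for differences above 1.0 kcal/mol; one definition serves both members: right-hand side less left-hand side, taken between the separate, relaxed molecules of the two sides; the four reaction energies are computed at B3LYP-D3(BJ)/def2-SVP for the gas phase; free energy is meant at 298.15 K, with each molecule as an ideal gas at 1 atm; both reactions join two molecules into one; the entropy lost with the free motion of two molecules enters only the free energy, with a plus sign.

In electronic energy the reaction energy of the trifluoromethyl member is -70.6 kcal/mol and that of the oxazol-2-yl member -65.3 kcal/mol: the trifluoromethyl member is lower in reaction energy by 5.3 kcal/mol.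

In free energy the trifluoromethyl member shows a reaction energy of -51.5 kcal/mol, the oxazol-2-yl member one of -46.6 kcal/mol; the trifluoromethyl member's reaction energy is the lower of the two, by 4.9 kcal/mol.

Run the oxazol-2-yl member's reaction forwards and the trifluoromethyl member's backwards, on paper: the energy of that exchange is the oxazol-2-yl member's reaction energy less the trifluoromethyl member's.

The shifts from electronic energy to free energy are +19.1 kcal/mol (the trifluoromethyl member) and +18.7 kcal/mol (the oxazol-2-yl member); the difference reads +5.3 kcal/mol in electronic energy and +4.9 kcal/mol in free energy and so changes by 0.4 kcal/mol.

From 30 reactions of this class 38 pairs were formed and counted: the median shift of a reaction energy is 18.7 kcal/mol in size, the median change of a difference 0.7 kcal/mol; eight in ten differences change by 1.4 kcal/mol or less; a lower member is named in electronic energy in 27 pairs; in free energy that member stays lower in 24, gives way in 1, and the call is too close in 2; this pair was itself counted.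

For one more pair from the class, the difference in electronic energy is kept as the estimate in free energy, with 1.4 kcal/mol either way covering eight cases out of ten; the ranking is kept in 24 of 27 ranked pairs; one reaction energy alone shifts by 18.7 kcal/mol in the median, at least double the 0.7 kcal/mol of a difference; the accuracy of the harmonic treatment is not what these counts test.

Held against that rule, this pair's difference changes by 0.4 kcal/mol, within the rule's 1.4 kcal/mol; and the trifluoromethyl member keeps the lower reaction energy from electronic energy to free energy.

How often such an estimate holds was counted on some computed cases of the class; for further cases it may hold less often.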